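The 2-furyl member: `C[C:6](C)=[C:3]=O.c1coc([C:5]#[CH:8])c1>>C[C:6]1(C)[C:3](=O)[C:5](c2ccco2)=[CH:8]1`. The chloro member: `C[C:6](C)=[C:3]=O.Cl[C:5]#[CH:8]>>C[C:6]1(C)[C:3](=O)[C:5](Cl)=[CH:8]1`. Read from left to right, both reactions drawn here are of one class: each is a [2+2] cycloaddition of a ketene with an alkyne to a cyclobutenone.

One thing differs between the two drawings: the group on C5, a furan ring bonded through the ring carbon next to its oxygen in the 2-furyl member and a chlorine atom in the chloro member. That group sits directly on a reacting atom. C5 is one end of the alkyne and takes part in a new bond; C8, the other end, carries a hydrogen atom.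

The ketene is identical in both members. Its C6 carries two methyl groups and is double-bonded to C3, and C3 is double-bonded to oxygen. Note the pairing: C6-C8 forms and C3-C5 forms, two new bonds in each reaction. No bond breaks outright. C6-C3 drops to a single bond, and C5-C8 goes from a triple bond to a double bond.

Each product is a cyclobutenone with a four-membered carbocycle. The ring runs C6, C3, C5, C8. C3 is now the ketone carbon, C6 keeps both methyl groups, and C8 keeps its hydrogen atom. The varied group stays on C5, an alkene carbon bonded to C3.

A barrier means, for both members, the height above the separated molecules; every barrier below is an electronic energy in the gas phase; two barriers that lie 1.0 kcal/mol or less apart count as too close to call; one set of geometries, from B3LYP-D3(BJ)/def2-SVP, serves both levels. At B3LYP-D3(BJ)/def2-SVP, the 2-furyl member has a barrier of 23.0 kcal/mol and the chloro member one of 24.1 kcal/mol: the 2-furyl member has the lower one, by 1.1 kcal/mol. At B3LYP-D3(BJ)/def2-TZVP one finds a barrier of 25.6 kcal/mol for the 2-furyl member and of 26.1 kcal/mol for the chloro member, a gap of 0.5 kcal/mol: too close to call. Going from B3LYP-D3(BJ)/def2-SVP to B3LYP-D3(BJ)/def2-TZVP, the barrier of the 2-furyl member moves by +2.6 kcal/mol, that of the chloro member by +2.0 kcal/mol; the gap, the chloro member's barrier less the 2-furyl member's, goes from +1.1 kcal/mol to +0.5 kcal/mol: a move of 0.6 kcal/mol. Across 60 counted pairs of 53 reactions in this class, 2.9 kcal/mol is the median size of a barrier's move and 0.8 kcal/mol that of a gap's; eight of ten gaps move by 1.3 kcal/mol or less; among the 50 pairs with a called gap at B3LYP-D3(BJ)/def2-SVP the order is the same at B3LYP-D3(BJ)/def2-TZVP for 46, the other way round for none and too close to call for 4; the count holds this pair too. For a further pair of this class, the gap at B3LYP-D3(BJ)/def2-SVP stands for the gap at B3LYP-D3(BJ)/def2-TZVP, give or take 1.3 kcal/mol in eight cases of ten; a single barrier is another matter: its median move, 2.9 kcal/mol, is at least twice the gap's, 0.8 kcal/mol; these numbers are on the change of level alone, not on how true either level is. Worked on this pair: a move of 0.6 kcal/mol, within the 1.3 kcal/mol that eight of ten keep; the pair's order, called at B3LYP-D3(BJ)/def2-SVP, comes too close to call at B3LYP-D3(BJ)/def2-TZVP.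

How often such an estimate holds was counted on some computed cases of the class; for further cases it may hold less often.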